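The forecaster pictured a cyclic group transfer in the step `C=N[CH:3]=[CH2:6].N[C:5](N)([NH2:1])[CH3:9]>>N[C:5](N)=[NH:1].C=N[CH:3]([CH3:6])[CH3:9]`. Here partner A is `[CH3:9][C:5](N)(N)[NH2:1]`, which bears N1, H1, C5 and C9, and partner B is `[CH2:6]=[CH:3]N=C`, which bears C3 and C6. In partner A, C5 carries three amino groups and the methyl carbon C9, and N1 holds the hydrogen H1. In partner B, the C3-C6 double bond stands next to the imine nitrogen. As drawn, H1-C6 and C9-C3 form while N1-H1 and C5-C9 break; C5-N1 rises to a double bond and C3-C6 drops to a single bond. The reacting atoms N1, H1, C6, C3, C9 and C5 make up a ring of six atoms.

The forecaster reasoned that the migrating methyl group would be the weak point of this step. It reasoned that a hydrogen could bridge two centres with its single orbital, but mistakenly held that a methyl carbon would have to pass through an inverted geometry between C5 and C3, when in fact such a cyclic transfer is allowed with retention. On that premise, the passage should be costly. The amino groups on C5 should help by pushing electron density into the breaking bond, and they should also stabilise the developing guanidine. Partner B should accept the electron pair at C6 readily. The forecaster concluded that the barrier should lie below a simple homolytic cleavage and above a normal ene reaction. The forecaster expected the hydrogen transfer to be partly done, with N1-H1 stretched. It expected C9-C3 to be still long, since the methyl carbon should stand midway between C5 and C3. The forecaster concluded that the saddle point would sit in the middle of the path, because bond breaking and bond forming should both be partly advanced and the step should be moderately exothermic.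

The calculation finds that the path has a single stage, with a single imaginary frequency of 293i cm-1. Energies come next. Unless something else is named, an energy here is an electronic energy at ωB97M-V/def2-TZVP on geometries from B3LYP-D3(BJ)/def2-SVP in the gas phase, and a barrier is counted from the separated molecules. The overall change is a reaction energy in electronic energy between the separate, relaxed molecules of the two sides at ωB97M-V/def2-TZVP//B3LYP-D3(BJ)/def2-SVP in the gas phase that comes to -20.4 kcal/mol. Splitting the climb by partner starts from the cost of distorting each molecule. The electronic distortion energy of partner B at B3LYP-D3(BJ)/def2-SVP in the gas phase, 6.8 kcal/mol, is smaller than that of partner A, 79.5 kcal/mol. The 79.5 kcal/mol of electronic energy to distort partner A, the 6.8 kcal/mol of electronic energy to distort partner B and the electronic interaction energy of -27.5 kcal/mol between them add up to the barrier of 58.8 kcal/mol in electronic energy above the separated molecules at B3LYP-D3(BJ)/def2-SVP in the gas phase. For the climb itself, the calculation yields a barrier in electronic energy above the separated molecules at ωB97M-V/def2-TZVP//B3LYP-D3(BJ)/def2-SVP in the gas phase that comes to 73.2 kcal/mol. The blind forecast of 45.0 kcal/mol for the barrier in electronic energy above the separated molecules at ωB97M-V/def2-TZVP//B3LYP-D3(BJ)/def2-SVP in the gas phase was 28.2 kcal/mol too low.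

Now the bonds of the ring. The new link to the methyl carbon comes out with a C9-C3 distance of 2.45 Å at the transition state. The forecast of 2.15 Å for C9-C3 was 0.30 Å too short. The hydrogen on N1 shows an N1-H1 distance of 1.02 Å at the reactant end of the path and an N1-H1 distance of 1.06 Å at the transition state. The forecast of 1.30 Å for N1-H1 was 0.24 Å too long. The two remaining bonds that form or break show an H1-C6 distance of 1.85 Å and a C5-C9 distance of 2.73 Å.

By bond order is meant the Wiberg bond order in the IAO basis, by charge the IAO charge, at B3LYP-D3(BJ)/def2-SVP. How far has each bond come? For the two bonds that break, C5-C9 has covered 89% of the way to its product bond order at the transition state and N1-H1 has covered 17% of the way to its product bond order. For the two bonds that form, C9-C3 has covered 30% of the way to its product bond order and H1-C6 has covered 12% of the way to its product bond order. The two bonds of changing order show C5-N1 with a bond order of 1.31 and C3-C6 with a bond order of 1.55. Along the path C5-C9 changes before C9-C3, and along the path N1-H1 and H1-C6 change together. On average the four forming and breaking bonds stand at 37% of their change in bond order at the transition state. The blind forecast that the transition state would be central does not hold: the saddle point is early.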